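`F[C:9](=[CH:8]/[CH3:6])/[CH:7]=[CH:1]/F`

The bond to be made is H6-C1 and the bond to be broken is H6-C6, in the step drawn as `F[C:9](=[CH:8]/[CH3:6])/[CH:7]=[CH:1]/F>>F/[C:9]([CH:8]=[CH2:6])=[CH:7]/[CH2:1]F`. Read along the chain, the carbons run C6, C8, C9, C7, C1, with fluorine on C9 and on C1. H6 starts on the methyl carbon C6 at one end of that chain and finishes on C1 at the other end. The drawing also moves the double bonds along the chain. C6-C8 rises to a double bond and C9-C7 rises to a double bond. C8-C9 drops to a single bond and C7-C1 drops to a single bond. As drawn, from left to right, this step is a [1,5]-sigmatropic hydrogen shift.

The saddle point and the minima on both sides were optimised at B3LYP-D3(BJ)/def2-SVP, and every other level treated here is a single point on those geometries. Of these, PBE0-D3(BJ)/def2-SVP shares its basis set with the geometry's own level, while ωB97M-V/def2-TZVP and ωB97X-D/6-311+G(d,p) differ from it in functional and basis set alike. Three questions are open. How far does the barrier differ from one level to the next? How high is it at each level? What does the reaction energy come to at each? The discussion covers this one saddle point, and which level is right stays outside it. Unless something else is named, an energy here is an electronic energy at B3LYP-D3(BJ)/def2-SVP in the gas phase and a barrier is counted from the reactant at its lowest located minimum.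

The shifts come before the barriers themselves, and the level with the shared basis set comes first. From B3LYP-D3(BJ)/def2-SVP to PBE0-D3(BJ)/def2-SVP//B3LYP-D3(BJ)/def2-SVP the barrier, counted from the reactant at its lowest located minimum, falls by 1.2 kcal/mol; both barriers are in electronic energy in the gas phase. Functional and basis set both differ in the next level. From B3LYP-D3(BJ)/def2-SVP to ωB97M-V/def2-TZVP//B3LYP-D3(BJ)/def2-SVP the barrier, counted from the reactant at its lowest located minimum, rises by 2.6 kcal/mol; both barriers are in electronic energy in the gas phase. Functional and basis set differ again in the last of the three. From B3LYP-D3(BJ)/def2-SVP to ωB97X-D/6-311+G(d,p)//B3LYP-D3(BJ)/def2-SVP the barrier, counted from the reactant at its lowest located minimum, rises by 1.7 kcal/mol; both barriers are in electronic energy in the gas phase.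

Now the barriers, in the same order of levels. The transfer of H6 starts from a 37.6 kcal/mol barrier in electronic energy above the reactant at its lowest located minimum at B3LYP-D3(BJ)/def2-SVP in the gas phase. Next stands a 36.4 kcal/mol barrier in electronic energy above the reactant at its lowest located minimum at PBE0-D3(BJ)/def2-SVP//B3LYP-D3(BJ)/def2-SVP in the gas phase. Then comes a 40.2 kcal/mol barrier in electronic energy above the reactant at its lowest located minimum at ωB97M-V/def2-TZVP//B3LYP-D3(BJ)/def2-SVP in the gas phase. The set closes with a 39.3 kcal/mol barrier in electronic energy above the reactant at its lowest located minimum at ωB97X-D/6-311+G(d,p)//B3LYP-D3(BJ)/def2-SVP in the gas phase.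

What remains is the third question, taken in the same order. The calculation starts here from a reaction energy that comes to 4.4 kcal/mol in electronic energy between the reactant and the product, each at its lowest located minimum at B3LYP-D3(BJ)/def2-SVP in the gas phase. Next stands a reaction energy that comes to 5.2 kcal/mol in electronic energy between the reactant and the product, each at its lowest located minimum at PBE0-D3(BJ)/def2-SVP//B3LYP-D3(BJ)/def2-SVP in the gas phase. Then comes a reaction energy that comes to 4.1 kcal/mol in electronic energy between the reactant and the product, each at its lowest located minimum at ωB97M-V/def2-TZVP//B3LYP-D3(BJ)/def2-SVP in the gas phase. The set closes with a reaction energy that comes to 4.2 kcal/mol in electronic energy between the reactant and the product, each at its lowest located minimum at ωB97X-D/6-311+G(d,p)//B3LYP-D3(BJ)/def2-SVP in the gas phase.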